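`C[C:1]([CH:9]=[CH2:3])=[CH2:4].c1coc(C[CH:6]=[O:7])c1`

Look at what sits on the reacting atoms. On the diene, C1 carries a methyl group and is double-bonded to the methylene end C4, and it is singly bonded to C9, which is double-bonded to the methylene end C3. On the aldehyde, C6 is the carbonyl carbon, double-bonded to O7, and it carries a hydrogen and a methylene group that links it to a furan ring. Here is the step as drawn: `C[C:1]([CH:9]=[CH2:3])=[CH2:4].c1coc(C[CH:6]=[O:7])c1>>C[C:1]1=[CH:9][CH2:3][C@@H:6](Cc2ccco2)[O:7][CH2:4]1`. The step drawn here, read from left to right, is a hetero-Diels-Alder reaction of a diene with a heterodienophile. Two bonds form, C3-C6 and C4-O7. C9-C1 rises to a double bond, while C3-C9, C1-C4 and C6-O7 each drop to a single bond. At the transition state the reacting atoms form a ring of six atoms, and the arrangement is endo.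

What would you expect from these structures alone? The forecaster reasoned that the furylmethyl group would neither withdraw electrons nor conjugate with the carbonyl. It reasoned that the group would leave the acceptor orbital of the carbonyl unlowered. The forecaster concluded that an unactivated aldehyde with no Lewis acid present would make this a hard step. The forecaster expected two new single bonds to be paid for with a carbon-carbon pi bond, the carbonyl pi bond and the conjugation of the diene. It reasoned that the step would still release energy on balance.

How high is the climb? One convention comes along with the answer: here the level is ωB97M-V/def2-TZVP//B3LYP-D3(BJ)/def2-SVP in the gas phase, energies are told in electronic energy and a barrier is measured from the separated molecules, save where something else is named. The calculation gives a barrier that comes to 24.8 kcal/mol above the separated molecules, in electronic energy at ωB97M-V/def2-TZVP//B3LYP-D3(BJ)/def2-SVP in the gas phase. As for the barrier, the blind forecast of 31.0 kcal/mol for the barrier in electronic energy above the separated molecules at ωB97M-V/def2-TZVP//B3LYP-D3(BJ)/def2-SVP in the gas phase came out 6.2 kcal/mol too high.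

Now change the kind of energy. With zero-point vibrations counted, you have a barrier that comes to 26.6 kcal/mol above the separated molecules, in electronic energy with zero-point energy at ωB97M-V/def2-TZVP//B3LYP-D3(BJ)/def2-SVP in the gas phase. The enthalpy of activation is the heat content of the saddle point minus that of the starting molecules: electronic energy plus zero-point energy, thermal energy and the pressure-volume term. The step then shows a barrier that comes to 25.9 kcal/mol above the separated molecules, in enthalpy at ωB97M-V/def2-TZVP//B3LYP-D3(BJ)/def2-SVP in the gas phase. What about free energy? The harmonic treatment yields a barrier that comes to 38.8 kcal/mol above the separated molecules, in free energy (harmonic, 1 atm) at ωB97M-V/def2-TZVP//B3LYP-D3(BJ)/def2-SVP in the gas phase. Treat the low modes after Grimme and you read a barrier that comes to 40.1 kcal/mol above the separated molecules, in free energy (low modes after Grimme, 1 atm) at ωB97M-V/def2-TZVP//B3LYP-D3(BJ)/def2-SVP in the gas phase. Change the standard state in the harmonic treatment and you find a barrier that comes to 36.9 kcal/mol above the separated molecules, in free energy (harmonic, 1 M) at ωB97M-V/def2-TZVP//B3LYP-D3(BJ)/def2-SVP in the gas phase. With both changes in place you reach a barrier that comes to 38.3 kcal/mol above the separated molecules, in free energy (low modes after Grimme, 1 M) at ωB97M-V/def2-TZVP//B3LYP-D3(BJ)/def2-SVP in the gas phase.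

From where do you count? Start from the complex of the two partners and you meet a barrier that comes to 27.6 kcal/mol above the complex of the two partners, in electronic energy at ωB97M-V/def2-TZVP//B3LYP-D3(BJ)/def2-SVP in the gas phase. On the same zero, the step has a barrier that comes to 27.5 kcal/mol above the complex of the two partners, in enthalpy at ωB97M-V/def2-TZVP//B3LYP-D3(BJ)/def2-SVP in the gas phase. The Grimme treatment offers a barrier that comes to 30.2 kcal/mol above the complex of the two partners, in free energy (low modes after Grimme, 1 atm) at ωB97M-V/def2-TZVP//B3LYP-D3(BJ)/def2-SVP in the gas phase. Now ask the same question at the level of the geometries. Counted from the complex of the two partners the barrier in electronic energy at B3LYP-D3(BJ)/def2-SVP in the gas phase is 3.4 kcal/mol higher than counted from the separated molecules. The depth of the complex is no sharp number here: in a double-zeta basis close partners borrow each other's basis functions, and that lowers both the complex and the transition state by a few kcal/mol against the separated molecules.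

Where does the step lead? It ends at `CC1=CC[C@@H](Cc2ccco2)OC1`. The path has a reaction energy that comes to -25.1 kcal/mol between the minima at the two ends of the path, in electronic energy at ωB97M-V/def2-TZVP//B3LYP-D3(BJ)/def2-SVP in the gas phase. The geometry level gives a reaction energy that comes to -24.1 kcal/mol between the minima at the two ends of the path, in electronic energy at B3LYP-D3(BJ)/def2-SVP in the gas phase. The step has a reaction energy that comes to -30.0 kcal/mol between the separate, relaxed molecules of the two sides, in electronic energy at ωB97M-V/def2-TZVP//B3LYP-D3(BJ)/def2-SVP in the gas phase. The blind forecast of -19.0 kcal/mol for the reaction energy in electronic energy between the separate, relaxed molecules of the two sides at ωB97M-V/def2-TZVP//B3LYP-D3(BJ)/def2-SVP in the gas phase came out 11.0 kcal/mol too high.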